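The bonds to make and break come straight from `CC(=O)O/[CH:4]=[CH:6]/[CH:1]=[CH2:7].CO/[CH:3]=[CH:5]/C#N>>CO[C@H:3]1[C@H:4](OC(C)=O)[CH:6]=[CH:1][CH2:7][C@@H:5]1C#N`. C7-C5 forms. C4-C3 forms. On the other side of the ledger, C7-C1 drops to a single bond, C6-C4 drops to a single bond and C5-C3 drops to a single bond, while C1-C6 rises to a double bond. As drawn, from left to right, this step is a Diels-Alder reaction.

Reading the partners: `[CH2:7]=[CH:1]/[CH:6]=[CH:4]/OC(C)=O` brings the four-carbon chain C4, C6, C1, C7, with the acetoxy group on C4 and a methylene end at C7. Then `CO/[CH:3]=[CH:5]/C#N` brings C3 and C5, with the methoxy group on C3 and the cyano group on C5. Joining the ends closes a six-membered ring, running C3, C4, C6, C1, C7, C5, and the double bond left in it lies between C6 and C1. In the product as drawn, C3, C4 and C5 are stereocentres. At the saddle point the reacting atoms form a ring of six atoms, and this is the endo transition state, with the cyano group as the reference group.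

Now the thing I keep tripping over: which number do I mean when I write down the barrier of this one saddle point? Which kind of energy, counted from which zero, at which level, in which medium? And how far does that number move on the same structures?

Convention for these notes: what follows is electronic energy at ωB97M-V/def2-TZVP on geometries from B3LYP-D3(BJ)/def2-SVP in the gas phase, with each barrier counted from the separated molecules, wherever nothing else is named. On that footing the calculation gives a barrier of 25.6 kcal/mol at ωB97M-V/def2-TZVP//B3LYP-D3(BJ)/def2-SVP in the gas phase, in electronic energy, above the separated molecules.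

Next, the level of theory. Level after level on the same structures (the saddle point and the minima on both sides, from B3LYP-D3(BJ)/def2-SVP), the barrier in electronic energy above the separated molecules in the gas phase reads 19.0 kcal/mol at B3LYP-D3(BJ)/def2-SVP, 20.6 kcal/mol at M06-2X/6-31G(d), 25.0 kcal/mol at M06-2X/def2-TZVP, 22.9 kcal/mol at ωB97X-D/def2-SVP and 25.6 kcal/mol at ωB97M-V/def2-TZVP.

I want each shift against the geometry's own level spelled out as well, for later reference. For the first comparison, with B3LYP-D3(BJ)/def2-SVP as the reference, M06-2X/6-31G(d)//B3LYP-D3(BJ)/def2-SVP gives a barrier, counted from the separated molecules, that is 1.6 kcal/mol higher, in electronic energy in the gas phase. For the second, with B3LYP-D3(BJ)/def2-SVP as the reference, M06-2X/def2-TZVP//B3LYP-D3(BJ)/def2-SVP gives a barrier, counted from the separated molecules, that is 6.0 kcal/mol higher, in electronic energy in the gas phase. For the third, with B3LYP-D3(BJ)/def2-SVP as the reference, ωB97X-D/def2-SVP//B3LYP-D3(BJ)/def2-SVP gives a barrier, counted from the separated molecules, that is 3.9 kcal/mol higher, in electronic energy in the gas phase.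

Where does all this lead? The path ends at the product `CO[C@@H]1[C@@H](C#N)CC=C[C@H]1OC(C)=O`. The step has a -25.0 kcal/mol reaction energy at B3LYP-D3(BJ)/def2-SVP in the gas phase, in electronic energy, between the minima at the two ends of the path. The same step shows a -30.6 kcal/mol reaction energy at ωB97M-V/def2-TZVP//B3LYP-D3(BJ)/def2-SVP in the gas phase, in electronic energy, between the minima at the two ends of the path.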